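`CN(C)C(=O)[C@@]1(C)C[C@H:7]2[CH:5]=[N:2][C@@H:4]1[N:8]=[N:9]2`

The task is to follow this bicyclic compound along its reaction path and to state where its transition state lies and how high its barrier is. C4 carries one hydrogen, is bonded to N2 and N8, and stands next to the quaternary ring carbon that bears the dimethylamide group and a methyl group. C7 also carries one hydrogen, is bonded to C5 and N9, and stands next to a ring methylene. C4 and C7 are the two bridgeheads, joined by three bridges of two atoms each: N2 with C5, N8 with N9, and the quaternary carbon with the methylene. N2-C5 is drawn as a double bond, and N9-N8 as well.

The reaction as drawn is `CN(C)C(=O)[C@@]1(C)C[C@H:7]2[CH:5]=[N:2][C@@H:4]1[N:8]=[N:9]2>>CN(C)C(=O)[C@@]1(C)C[CH:7]=[CH:5][N:2]=[CH:4]1.[N:9]#[N:8]`. As drawn, from left to right, this step is a retro-Diels-Alder loss of dinitrogen from the bicyclic adduct of an azine and an alkene.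

Two bonds break, C7-N9 and N8-C4, and N8 and N9 leave as dinitrogen, in which N9-N8 is drawn as a triple bond. The ring of the organic product has six members. In that product, N2-C5 drops to a single bond, while C4-N2 and C7-C5 each rise to a double bond. The dimethylamide group, the methyl group and the methylene are drawn alike on both sides of the arrow.

Barriers are counted from the minimum at the reactant end of the path; unless something else is named they are given in electronic energy, in the gas phase, at B3LYP-D3(BJ)/def2-SVP. Here, by bond order is meant the Wiberg bond order in the IAO basis. The atoms to watch are C7, N9, N8 and C4. In the calculation, at 5% of the stretch of the path in which the bonds change the electronic energy at B3LYP-D3(BJ)/def2-SVP in the gas phase is 2.4 kcal/mol above the minimum at the reactant end of the path, with C7-N9 at 1.61 Å (bond order 0.84), N8-C4 at 1.60 Å (0.85).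

Where does the transition state lie? The transition state lies at 26% of the stretch of the path in which the bonds change.

How high is the barrier? The path carries a barrier of 7.8 kcal/mol in electronic energy above the minimum at the reactant end of the path at B3LYP-D3(BJ)/def2-SVP in the gas phase. Beside it stands a barrier of 11.4 kcal/mol in electronic energy above the minimum at the reactant end of the path at ωB97M-V/def2-TZVP//B3LYP-D3(BJ)/def2-SVP in the gas phase.

How far have the bond changes come at the transition state? Judged by how far the bond changes have come at the transition state, 39% on average (under 40% early, over 60% late), the transition state is early; the per cent of the stretch says where it lies on the way, which is another measure. The path runs in one stage.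

Again the atoms to look at are C7, N9, N8 and C4. Then, at 76% of the stretch of the path in which the bonds change the electronic energy at B3LYP-D3(BJ)/def2-SVP in the gas phase is 13.5 kcal/mol below the minimum at the reactant end of the path, with C7-N9 at 2.38 Å (bond order 0.09), N8-C4 at 2.29 Å (0.11). At 76% of that stretch the path is not yet at its end: the energy there lies 20.4 kcal/mol above the minimum at the product end of the path. The step has a reaction energy of -33.9 kcal/mol in electronic energy between the minima at the two ends of the path at B3LYP-D3(BJ)/def2-SVP in the gas phase.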